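The ring of `N#C[C@@H:1]1[C:4](=O)[CH:5]=[C:9]1C(=O)C(F)(F)F` holds four carbons: C1, C4, C5 and C9. C1 carries the cyano group and one hydrogen. C4 is the ketone carbon and is bonded to C1 and C5. C5 carries one hydrogen and is doubly bonded to C9. C9 carries the trifluoroacetyl group and closes the ring to C1.

The reaction as drawn is `N#C[C@@H:1]1[C:4](=O)[CH:5]=[C:9]1C(=O)C(F)(F)F>>N#C/[CH:1]=[C:9](\C(=O)C(F)(F)F)[CH:5]=[C:4]=O`. C4-C1 breaks, and the ring opens to a chain. C9-C1 rises to a double bond, C5-C9 drops to a single bond and C4-C5 rises to a double bond, so C4 ends as the central carbon of a ketene. The same bond breaks on both paths, and the fork lies in the geometry of the new double bond between C1 and C9. On the Z-alkene path the product is `N#C/C=C(/C=C=O)C(=O)C(F)(F)F`, with the cyano group on the same side of that double bond as the trifluoroacetyl group. On the E-alkene path the product is `N#C/C=C(\C=C=O)C(=O)C(F)(F)F`, with the cyano group on the same side as the ketene chain.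

The forecaster reasoned that the two paths would differ in the sense of rotation at C1 as the bond stretched. It reasoned that the cyano group would turn inward on the E-alkene path and outward on the Z-alkene path. The forecaster argued that the filled orbital of the stretching bond could donate into the empty orbital of the cyano group only when that group turned inward. It thought that a slender linear group would pay little for such a turn against the compact ketene end. The forecaster judged that outward rotation would bring the cyano group beside the large trifluoroacetyl group and that this would raise the energy of the Z-alkene transition state. The forecaster expected that the E-alkene path would have the lower barrier, and it expected that a definite gap would separate the two paths.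

Energies are given in electronic energy at ωB97M-V/def2-TZVP//B3LYP-D3(BJ)/def2-SVP in the gas phase, unless something else is named, and a barrier is counted from the reactant at its lowest located minimum. As for the order of the two barriers, the blind forecast that the E-alkene path would have the lower barrier does not hold: the barrier in electronic energy above the reactant at its lowest located minimum at ωB97M-V/def2-TZVP//B3LYP-D3(BJ)/def2-SVP in the gas phase on the Z-alkene path, 23.7 kcal/mol, is lower than that on the E-alkene path, 24.9 kcal/mol. The size of the gap comes next: the blind forecast of 2.5 kcal/mol for the gap by which the E-alkene path would lie below the other, both barriers taken in electronic energy above the reactant at its lowest located minimum at ωB97M-V/def2-TZVP//B3LYP-D3(BJ)/def2-SVP in the gas phase, came out 3.7 kcal/mol too large.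

The comparison of the two paths can now be stated directly. The Z-alkene path is favoured over the E-alkene path, of the paths computed, and the barrier in electronic energy above the reactant at its lowest located minimum at ωB97M-V/def2-TZVP//B3LYP-D3(BJ)/def2-SVP in the gas phase of the Z-alkene path lies 1.2 kcal/mol below that of the E-alkene path.

Charges are IAO charges and bond orders are Wiberg bond orders in the IAO basis, at B3LYP-D3(BJ)/def2-SVP. How far has each path come at its saddle point? The transition state is central in both paths. At the breaking bond and its two carbons, the two paths are about the same in the C4-C1 distance, the charge on C4 and the charge on C1, all at the transition state.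

The geometry optimisations supply a second pair of barriers, and the barrier in electronic energy above the reactant at its lowest located minimum at B3LYP-D3(BJ)/def2-SVP in the gas phase on the E-alkene path, 21.4 kcal/mol, is higher than that on the Z-alkene path, 18.9 kcal/mol. Last come the two products of the fork, and the reaction energy in electronic energy between the separate, relaxed molecules of the two sides at ωB97M-V/def2-TZVP//B3LYP-D3(BJ)/def2-SVP in the gas phase on the E-alkene path, -9.4 kcal/mol, is lower than that on the Z-alkene path, -3.4 kcal/mol.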